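`Br[c:10]1[n:11][n:8][cH:2][n:1][n:9]1.CO[C:3]#[CH:5]>>CO[C:3]1=[CH:5][C@:10]2(Br)[N:11]=[N:8][C@H:2]1[N:1]=[N:9]2`

`OC[c:10]1[n:11][n:8][cH:2][n:1][n:9]1.CO[C:3]#[CH:5]>>CO[C:3]1=[CH:5][C@:10]2(CO)[N:11]=[N:8][C@H:2]1[N:1]=[N:9]2`

As drawn, from left to right, either reaction is a Diels-Alder reaction of an azine with an alkyne.

The bromo member and the hydroxymethyl member use the same alkyne, with a methoxy group on C3 and a hydrogen on C5. Their azine partners share one kind of ring, six-membered, made of four nitrogen atoms and two carbon atoms. Around that ring the atoms run C10, N11, N8, C2, N1, N9, and C2 carries a hydrogen. In both reactions two bonds form, C10-C5 and C2-C3, and no bond breaks as drawn. C3-C5 goes from a triple to a double bond. In the azine ring, C10-N9, C10-N11, N1-C2 and N8-C2 each drop to a single bond, while N9-N1 and N11-N8 each rise to a double bond. The one group that changes stands on C10: a bromine atom in the bromo member, a hydroxymethyl group, attached through its carbon, in the hydroxymethyl member. It therefore sits directly on an atom that gains a bond. Each product is a bicyclic adduct with C10 and C2 as bridgeheads, linked by three two-atom bridges: C5-C3, N11-N8 and N9-N1. The varied group stays on C10, and the methoxy group stays on C3.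

The numbers compared are barriers at B3LYP-D3(BJ)/def2-SVP in the gas phase; the zero of both barriers is the separated molecules; no lower barrier is named where the two lie within 1.0 kcal/mol; no structure is optimised anew for the other kind of energy: geometries and harmonic frequencies are those of B3LYP-D3(BJ)/def2-SVP; zero-point-corrected means that the zero-point energy of the harmonic vibrations is added to the electronic energy. For the bromo member the barrier in electronic energy is 12.3 kcal/mol, for the hydroxymethyl member it is 9.5 kcal/mol; between the two lies a gap of 2.8 kcal/mol, the hydroxymethyl member being the lower. In the zero-point-corrected energy, the bromo member has a barrier of 13.1 kcal/mol and the hydroxymethyl member one of 10.8 kcal/mol; between the two lies a gap of 2.3 kcal/mol, the hydroxymethyl member being the lower. The change from electronic energy to the zero-point-corrected energy moves the bromo member's barrier by +0.8 kcal/mol and the hydroxymethyl member's by +1.3 kcal/mol: the gap (the hydroxymethyl member's barrier less the bromo member's) goes from -2.8 kcal/mol to -2.3 kcal/mol and so moves by 0.5 kcal/mol. Over 50 counted pairs, made of 50 reactions of this class, the median size of a barrier's move is 1.2 kcal/mol, that of a gap's move 0.1 kcal/mol; 0.3 kcal/mol or less is the move of eight gaps in ten; where the gap is called in electronic energy, in 22 pairs, the order holds in the zero-point-corrected energy in 22, turns in none and is too close to call in none; this pair is among those counted. With a further pair of the class in view, the gap in the zero-point-corrected energy is estimated as the gap in electronic energy, plus or minus 0.3 kcal/mol in eight cases of ten; a single barrier is another matter: its median move, 1.2 kcal/mol, is at least twice the gap's, 0.1 kcal/mol; none of these numbers says how accurate the harmonic treatment is. Worked on this pair: a move of 0.5 kcal/mol, beyond the allowance of 0.3 kcal/mol; and the order stands: the lower barrier is the hydroxymethyl member's in electronic energy and in the zero-point-corrected energy.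

How often such an estimate holds was counted on some computed cases of the class; for further cases it may hold less often.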